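`Br[C:7]#[N+:5][O-:4].C/[CH:3]=[CH:9]/C(F)(F)F`

The exam question is this: trace the step below along its path, from the two reactants to the product, and state where its transition state lies and how high its barrier is.

The bonds change in a ring of five atoms: O4, N5 and C7 from one reactant, C3 and C9 from the other. The reaction as drawn is `Br[C:7]#[N+:5][O-:4].C/[CH:3]=[CH:9]/C(F)(F)F>>C[C@H:3]1[O:4][N:5]=[C:7](Br)[C@@H:9]1C(F)(F)F`. The step drawn here, read from left to right, is a 1,3-dipolar cycloaddition of a nitrile oxide to an alkene.

One reactant, `[O-:4][N+:5]#[C:7]Br`, holds the chain O4, N5, C7. Here C7 bears the bromine and is drawn with a triple bond to N5, N5 bears a formal positive charge, and O4 bears a formal negative charge. The other reactant, `C/[CH:3]=[CH:9]/C(F)(F)F`, has a double bond between C3 and C9; C3 bears a methyl group, C9 bears the trifluoromethyl group, and the two groups stand trans across the double bond. In the product, `C[C@H:3]1[O:4][N:5]=[C:7](Br)[C@@H:9]1C(F)(F)F`, the five atoms are closed into a ring in the sequence O4, C3, C9, C7, N5, and the formal charges are gone. The bromine stays on C7, the methyl group on C3 and the trifluoromethyl group on C9.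

Two bonds form: C7-C9 and O4-C3. C9-C3 drops to a single bond. C7-N5 is drawn triple on the left of the arrow and double on the right, and O4-N5 is drawn single on both sides.

Energies and bond orders come in from here on. Unless something else is named, an energy here is an electronic energy at B3LYP-D3(BJ)/def2-SVP in the gas phase and a barrier is counted from the complex of the two partners. By bond order is meant the Wiberg bond order in the IAO basis, by charge the IAO charge. Along the path the bonds change in one stage.

On the climb, look at the atom pairs C7, C9 and O4, C3. In the calculation, once 26% of the stretch of the path in which the bonds change lies behind, the electronic energy at B3LYP-D3(BJ)/def2-SVP in the gas phase has come to 11.6 kcal/mol above the complex of the two partners; C7-C9 measures 2.36 Å (bond order 0.19), O4-C3 measures 2.37 Å (0.16).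

Where does the transition state lie? The transition state lies at 31% of the stretch of the path in which the bonds change.

How high is the barrier there? The calculation gives a barrier that comes to 11.8 kcal/mol above the complex of the two partners, in electronic energy at B3LYP-D3(BJ)/def2-SVP in the gas phase. Beside it stands a barrier that comes to 15.1 kcal/mol above the complex of the two partners, in electronic energy at ωB97M-V/def2-TZVP//B3LYP-D3(BJ)/def2-SVP in the gas phase.

How far have the bond changes come at the transition state? Judged by how far the bond changes have come at the transition state, 24% on average (under 40% early, over 60% late), the transition state is early; the per cent of the stretch says where it lies on the way, which is another measure.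

Now look again at C7-C9 and O4-C3, on the descent. On the computed path, once 77% of the stretch of the path in which the bonds change lies behind, the electronic energy at B3LYP-D3(BJ)/def2-SVP in the gas phase has come to 12.9 kcal/mol below the complex of the two partners; C7-C9 measures 1.76 Å (bond order 0.83), O4-C3 measures 1.86 Å (0.68).

From the point at 77% of that stretch the energy has 31.0 kcal/mol yet to fall to the minimum at the product end of the path. The step has a reaction energy that comes to -43.9 kcal/mol between the minima at the two ends of the path, in electronic energy at B3LYP-D3(BJ)/def2-SVP in the gas phase. With the geometries unchanged, a better level, ωB97M-V/def2-TZVP, gives this step a reaction energy of -51.6 kcal/mol.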